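Start with the two molecules on the left and the one on the right, and look at which groups sit on or next to the reacting atoms: `C[C:2](=[CH2:7])[C:8](F)=[CH2:9].[CH2:4]=[O:5]>>C[C:2]1=[C:8](F)[CH2:9][CH2:4][O:5][CH2:7]1`. As drawn, from left to right, this step is a hetero-Diels-Alder reaction of a diene with a heterodienophile. What do you have on the left? The diene is a chain of four carbons with two double bonds, C2-C7 and C9-C8. Its two ends, C7 and C9, are bare methylene carbons. A methyl group sits on C2, next to C7, and a fluorine atom sits on C8, next to C9. The heterodienophile is formaldehyde, in which C4 carries two hydrogens and is double-bonded to O5. And on the right? The product is one molecule, a six-membered ring with one oxygen atom and one carbon-carbon double bond. Which bonds are new? Two bonds form: C9-C4 and C7-O5. Which drawn bonds change their order? C4-O5 drops to a single bond, C2-C7 drops to a single bond, and C9-C8 drops to a single bond. C8-C2 rises to a double bond. The two reaction energies told here are taken between the separate, relaxed molecules of the two sides, as the product side's energy less the reactant side's; the level is B3LYP-D3(BJ)/def2-SVP in the gas phase, for geometries and harmonic frequencies too; the class is one in which two molecules become one; each species counts as an ideal gas at 1 atm, 298.15 K. This step's reaction energy is -32.6 kcal/mol in electronic energy and -14.5 kcal/mol in free energy: a correction of +18.1 kcal/mol. Two molecules end as one, so free motion has turned into vibration: the entropy term alone comes to +13.5 kcal/mol; beside the entropy term stands +4.6 kcal/mol of zero-point energy and thermal enthalpy. Across all classes, over 22,021 computed steps in which two molecules become one (none larger than 28 non-hydrogen atoms), around a median of +18.1 kcal/mol, four in five of the corrections lie from +16.1 kcal/mol to +19.7 kcal/mol; where no class is known, add 18.1 kcal/mol to the electronic reaction energy and keep a margin of 2.0 kcal/mol. That count is mostly of cycloadditions, though, and a whole class of any kind can lie outside its margin, often at about 15 kcal/mol. The 648 steps counted for this class have their median correction at +18.7 kcal/mol, and four in five of the corrections lie between +17.1 kcal/mol and +19.4 kcal/mol; the step told here stands inside that range. For a further step of the class: add 18.7 kcal/mol to its electronic reaction energy to obtain the one in free energy; margin 1.6 kcal/mol (how far that range reaches from its median); what the margin covers is the correction's spread, not the error of a reaction energy. On this step the rule by the count of molecules gives -14.5 kcal/mol, which is the computed value to the tenth. With the class's median instead, -32.6 kcal/mol plus 18.7 kcal/mol makes -13.9 kcal/mol, 0.6 kcal/mol away from the computed -14.5 kcal/mol, inside the class's margin of 1.6 kcal/mol; on this step the rule by the count of molecules is the closer of the two.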